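In the diene `C[C:8]1=[CH:5][CH:7]=[CH:1]C1`, C8 carries the methyl group and is doubly bonded to C5, while C7 is doubly bonded to C1. C1 bears only a hydrogen. C8 and C1 are the two ends of the diene, and a ring methylene group links them in a ring of five carbons. In the partner `O=C[C:6](Cl)=[CH2:9]`, C6 carries both the chlorine and the formyl group, and C9 is a bare methylene end. Each reacting component thus has one substituted carbon and one carbon that bears only hydrogens.

Two new bonds must join these four carbons, and they can be paired in two ways. On the ortho paths C8-C6 and C1-C9 form, and the two substituted carbons end up directly bonded. On the meta paths C8-C9 and C1-C6 form, and C9 stands between the two substituted carbons. Whatever the pairing, C5-C7 rises to a double bond, while C8-C5, C7-C1 and C6-C9 drop to single bonds. Each pairing goes by two names, exo and endo, which gives four products: `C[C@@]12C=C[C@@H](C1)C[C@@]2(Cl)C=O` for exo ortho, `C[C@]12C=C[C@H](C1)[C@](Cl)(C=O)C2` for exo meta, `C[C@]12C=C[C@H](C1)C[C@@]2(Cl)C=O` for endo ortho and `C[C@@]12C=C[C@@H](C1)[C@](Cl)(C=O)C2` for endo meta. At every transition state the reacting atoms form a ring of six atoms, and the diene is s-cis.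

In what follows, by bond order is meant the Wiberg bond order in the IAO basis, by charge the IAO charge, at B3LYP-D3(BJ)/def2-SVP. Three questions are open. How far have the new bonds come at each transition state? What barrier does each path have? Which of the two new bonds has come further on each path?

Take the exo ortho path. On average the two forming bonds stand at 32% of their change in bond order at the transition state of the exo ortho path. The exo meta path joins C8 to C9 and C1 to C6, and there on average the two forming bonds stand at 35% of their change in bond order at the transition state of the exo meta path. The endo ortho path makes C8-C6 and C1-C9 again: on average the two forming bonds stand at 31% of their change in bond order at the transition state of the endo ortho path. The endo meta path makes C8-C9 and C1-C6: on average the two forming bonds stand at 36% of their change in bond order at the transition state of the endo meta path.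

Now the barriers. Energies are given in electronic energy at ωB97M-V/def2-TZVP//B3LYP-D3(BJ)/def2-SVP in the gas phase, unless something else is named, and a barrier is counted from the separated molecules. For the four paths, in rising order of the barrier in electronic energy above the separated molecules at ωB97M-V/def2-TZVP//B3LYP-D3(BJ)/def2-SVP in the gas phase: the endo ortho path, 8.8 kcal/mol, and the exo ortho path, 9.0 kcal/mol, about the same; the exo meta path, 10.3 kcal/mol, and the endo meta path, 11.0 kcal/mol, about the same. The series shows a range of 2.2 kcal/mol between the lowest and the highest value of the barrier in electronic energy above the separated molecules at ωB97M-V/def2-TZVP//B3LYP-D3(BJ)/def2-SVP in the gas phase in the series. Within the ortho pairing, the barrier in electronic energy above the separated molecules at ωB97M-V/def2-TZVP//B3LYP-D3(BJ)/def2-SVP in the gas phase of the exo ortho path and that of the endo ortho path lie 0.2 kcal/mol apart, which counts as about the same. The endo ortho path and the exo ortho path lie too close to name a winner. Set beside the endo ortho path, the barrier in electronic energy above the separated molecules at ωB97M-V/def2-TZVP//B3LYP-D3(BJ)/def2-SVP in the gas phase of the exo meta path lies 1.5 kcal/mol above that of the endo ortho path. The other meta path comes next: the barrier in electronic energy above the separated molecules at ωB97M-V/def2-TZVP//B3LYP-D3(BJ)/def2-SVP in the gas phase of the endo meta path lies 2.2 kcal/mol above that of the endo ortho path.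

What sets the transition states apart? The transition state is early in all four paths. How evenly do the two new bonds form on each path? In rising order of the synchronicity at the transition state: the endo ortho path, 0.40, and the exo ortho path, 0.42, about the same; the exo meta path, 0.58, and the endo meta path, 0.60, about the same. On the ortho paths the comparison is between C1-C9 and C8-C6: at the transition state of the exo ortho path, C8-C6 is less advanced than C1-C9, and at the transition state of the endo ortho path, C1-C9 is further along than C8-C6. On the meta paths it is between C8-C9 and C1-C6: at the transition state of the exo meta path, C8-C9 is further along than C1-C6, and C8-C9 is further along than C1-C6 at the transition state of the endo meta path.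

How is charge spread over the two carbons of the partner? The calculation places C9 with a charge of -0.23 e at the transition state of the exo ortho path beside C6 with a charge of -0.10 e. The exo meta form has C9 with a charge of -0.25 e at the transition state of the exo meta path beside C6 with a charge of -0.09 e. The endo ortho form has C9 with a charge of -0.23 e at the transition state of the endo ortho path beside C6 with a charge of -0.11 e. The endo meta form has C9 with a charge of -0.25 e at the transition state of the endo meta path beside C6 with a charge of -0.09 e.

And the products? In rising order of the reaction energy in electronic energy between the separate, relaxed molecules of the two sides at ωB97M-V/def2-TZVP//B3LYP-D3(BJ)/def2-SVP in the gas phase: the exo meta path, -31.7 kcal/mol, and the exo ortho path, -31.5 kcal/mol, and the endo meta path, -31.4 kcal/mol, and the endo ortho path, -30.9 kcal/mol, about the same. The exo paths also come with a barrier of 1.0 kcal/mol in electronic energy above the separated molecules at B3LYP-D3(BJ)/def2-SVP in the gas phase on the exo ortho path and a barrier of 3.8 kcal/mol in electronic energy above the separated molecules at B3LYP-D3(BJ)/def2-SVP in the gas phase on the exo meta path. The endo paths also come with a barrier of 0.7 kcal/mol in electronic energy above the separated molecules at B3LYP-D3(BJ)/def2-SVP in the gas phase on the endo ortho path and a barrier of 4.8 kcal/mol in electronic energy above the separated molecules at B3LYP-D3(BJ)/def2-SVP in the gas phase on the endo meta path.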